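`c1ccc([C:1]2=[C:10](C3CC3)[C:4](=[O:3])[C:6](=[O:5])[O:7]2)cc1`

Look at the groups on the drawing: a phenyl group sits on C1, a cyclopropyl group sits on C10, and C1 and C10 are the two carbons of the ring's double bond. Here is the reaction as drawn: `c1ccc([C:1]2=[C:10](C3CC3)[C:4](=[O:3])[C:6](=[O:5])[O:7]2)cc1>>[O+:5]#[C-:6].c1ccc([C:1](=[O:7])[C:10](C2CC2)=[C:4]=[O:3])cc1`. As drawn, from left to right, this step is a loss of carbon monoxide from a furan-2,3-dione to an alpha-oxoketene.

What is the starting molecule? `[O:5]=[C:6]1[O:7][C:1](c2ccccc2)=[C:10](C2CC2)[C:4]1=[O:3]` is a five-membered ring of C1, C10, C4, C6 and O7, and O7 is its one ring oxygen. C4 and C6 stand next to each other, and each carries a carbonyl oxygen: O3 on C4, O5 on C6. So the ring holds two adjacent carbonyl groups. C6 has O7 on one side and C4 on the other, and C4 has C10 as its other ring neighbour.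

Which bonds have to go? Two of them, both at C6: O7-C6 breaks and C6-C4 breaks. So the ring opens, and C6 departs with O5 attached.

What leaves, then? It is `[C-:6]#[O+:5]`, made of C6 and O5. C6-O5 rises to a triple bond, drawn with a formal minus charge on C6 and a formal plus charge on O5.

And what stays behind? It is the open chain `[O:3]=[C:4]=[C:10]([C:1](=[O:7])c1ccccc1)C1CC1`. O7-C1 rises to a double bond, so C1 is now a ketone carbon bearing O7 and the phenyl group. C10-C1 drops to a single bond. C4-C10 rises to a double bond, so C4 now has two double bonds, one to C10 and one to O3, and C10 bears the cyclopropyl group and the benzoyl carbon C1.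

Both barriers count from the reactant at its lowest located minimum, at B3LYP-D3(BJ)/def2-SVP in the gas phase, with geometries and harmonic frequencies of that level; in this class one molecule passes through the saddle point. Zero-point energy is what a molecule's vibrations keep at absolute zero; a barrier takes in its change from starting point to saddle point. In electronic energy 35.3 kcal/mol, with zero-point energy 32.2 kcal/mol: this reaction's correction comes to -3.1 kcal/mol. Over 313 counted reactions of the class: a median of -2.8 kcal/mol, -3.0 kcal/mol to -2.5 kcal/mol for four in five. Taking 2.8 kcal/mol off the electronic barrier of each of these reactions gave the one with zero-point energy to within 0.3 kcal/mol in at least four cases in five: the margin to keep. What the median correction gives here, 32.5 kcal/mol, misses the computed 32.2 kcal/mol by 0.3 kcal/mol: inside the margin.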